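`CCO[C:8](=[O:1])[N:7](C)[Si:5](C)(C)C`

The bond to be made is Si5-O1 and the bond to be broken is Si5-N7, in `CCO[C:8](=[O:1])[N:7](C)[Si:5](C)(C)C>>CCO/[C:8]([O:1][Si:5](C)(C)C)=[N:7]\C`. As drawn, from left to right, this step is a 1,3-shift of a silyl group from nitrogen to oxygen.

Note to self, reactant to start with. It is a carbamate with no ring and no formal charge. C8 is the carbonyl carbon and has three neighbours: O1 through the double bond, the ethoxy oxygen through a single bond, and N7 through a single bond. N7 also has three neighbours: C8, a methyl carbon and Si5. There is no hydrogen on N7. Si5 is the silicon of a trimethylsilyl group, with its three methyl groups and N7 as its four neighbours. O1 has C8 as its one partner. Read the three atoms N7, C8 and O1 as a unit: the silicon sits on one end of it in the reactant and on the other end in the product.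

The other two changes are in the bonds at C8. N7-C8 rises to a double bond, and C8-O1 drops to a single bond.

New in the product are the Si5-O1 bond and the double bond between N7 and C8. O1 now bears the silyl group and C8; N7 bears its methyl group and C8. As drawn, that methyl group stands on the same side of the double bond as the ethoxy oxygen, opposite O1. The ethoxy group and the three methyl groups on silicon are untouched.

Counted from the reactant at its lowest located minimum: electronic energies, gas phase, geometries from B3LYP-D3(BJ)/def2-SVP throughout. The barrier of this step: 22.6 kcal/mol at B3LYP/def2-SVP; 23.9 kcal/mol at B3LYP-D3(BJ)/def2-SVP; the move, +1.3 kcal/mol. Among the 92 steps of its class computed alike the median move is +1.0 kcal/mol; between +0.5 kcal/mol and +1.4 kcal/mol lie eight of ten: this step lies inside that span. For a next step of this class computed alike: add the class's median to the barrier at B3LYP/def2-SVP and allow for 0.5 kcal/mol: in eight of ten or more of these steps the sum lay that near the barrier at B3LYP-D3(BJ)/def2-SVP. On this step itself 22.6 kcal/mol with the median added gives 23.6 kcal/mol, 0.3 kcal/mol from the 23.9 kcal/mol at B3LYP-D3(BJ)/def2-SVP: within that allowance; without the median added the miss is 1.3 kcal/mol; this step is itself among the 92 steps counted.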